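The forecaster had the structures, the bonds that change, the level and the medium to go on; no number of the calculation was in its hands. It knew the atoms and their connections, and it knew nothing of the energy, the lengths or the charges along the path.

The step as drawn is `FC(F)(F)[CH:9]=[CH2:10].Fc1ccc([C:1](=[O:2])[O:5][OH:3])cc1>>FC(F)(F)[C@H:9]1[CH2:10][O:3]1.Fc1ccc([C:1]([OH:2])=[O:5])cc1`.

As drawn, from left to right, this step is an epoxidation of an alkene by a peracid (the Prilezhaev reaction).

Partner A is `[CH2:10]=[CH:9]C(F)(F)F`, which bears C9 and C10, and partner B is `[O:2]=[C:1]([O:5][OH:3])c1ccc(F)cc1`, which bears C1, O2, O3, O5 and H3.

The trifluoromethyl group stands on C9, and C10 is a methylene end. The first product holds a three-membered ring with one oxygen in it, and the second product is a carboxylic acid. In the drawing, C10-O3 and C9-O3 form, and H3-O2 forms as well. O3-H3 and O3-O5 break. O5-C1 rises to a double bond, C1-O2 drops to a single bond, and C10-C9 drops to a single bond.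

What barrier could be read from these structures? The forecaster reasoned that the trifluoromethyl group on C9 makes the double bond a poorer nucleophile, so that the barrier should be noticeably higher than for a simple alkyl-substituted alkene. The forecaster judged the fluorine on the ring of partner B to have a weak effect on O3.

What shape should the transition state have? The forecaster reasoned that the unsubstituted end C10 should be the carbon that O3 approaches most closely. It reasoned that the electron-poor alkene should need more progress along the reaction coordinate for the new bonds to stabilise the system, and it expected O3-O5 to be already stretched. The forecaster expected the proton transfer to be only partly advanced, and it judged the transition state to be central.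

Now to the calculation, and to the saddle point of the step. It has a single imaginary frequency of 501i cm-1, and the path has a single stage.

How long are the bonds at this point? The optimised structure has C10-O3 measuring 2.10 Å at the transition state. The forecast of 2.05 Å for C10-O3 was 0.05 Å too short, which counts as a hit. At the other alkene carbon, C9-O3 at the transition state, 1.91 Å, is shorter than C10-O3, 2.10 Å. The blind forecast that O3 would approach C10 most closely does not hold.

Turning to the two oxygens, the path runs through O3-O5 measuring 1.43 Å at the reactant end of the path and O3-O5 measuring 1.85 Å at the transition state. The forecast of 1.85 Å for O3-O5 was exactly right, which counts as a hit. For the migrating H3, O3-H3 at the transition state, 1.04 Å, is shorter than H3-O2, 1.50 Å.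

How far has each bond come? Bond orders are Wiberg bond orders in the IAO basis and charges are IAO charges, at B3LYP-D3(BJ)/def2-SVP. O3-O5 stands at 49% of its change in bond order at the transition state, and C9-O3 stands at 43% of its change in bond order. C10-O3 stands at 36% of its change in bond order, and H3-O2 stands at 19% of its change in bond order. For the pair around H3, along the path H3-O2 and O3-H3 change together. On average the several forming and breaking bonds stand at 33% of their change in bond order at the transition state, with a synchronicity of 0.79 at the transition state. The blind forecast that the transition state would be central does not hold: this is an early transition state.

Where has the charge gone at this geometry? Partner A has given up 0.29 e of charge at the transition state, and partner B has taken up 0.29 e of charge at the transition state. Inside partner B, the atom O5 carries a charge of -0.16 e on O5 at the reactant end of the path and then a charge of -0.35 e on O5 at the transition state. On the alkene side, C9 carries a charge of -0.19 e on C9 at the reactant end of the path and then a charge of -0.07 e on C9 at the transition state.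

What does it cost to reach this structure? For the energies, the setting, unless another is named: electronic energy, ωB97M-V/def2-TZVP//B3LYP-D3(BJ)/def2-SVP, the gas phase, with a barrier measured from the separated molecules. The 2.3 kcal/mol of electronic energy to distort partner A, the 30.0 kcal/mol of electronic energy to distort partner B and the electronic interaction energy of -14.5 kcal/mol between them add up to the barrier of 17.8 kcal/mol in electronic energy above the separated molecules at B3LYP-D3(BJ)/def2-SVP in the gas phase.

Does a surrounding medium matter? At B3LYP-D3(BJ)/def2-SVP, in electronic energy, the SMD (solvation model based on density) continuum model of acetonitrile in place of the gas phase lowers the barrier, counted from the separated molecules, by 1.5 kcal/mol. In the other solvent, at B3LYP-D3(BJ)/def2-SVP, in electronic energy, the SMD (solvation model based on density) continuum model of toluene in place of the gas phase moves the barrier, counted from the separated molecules, by 0.3 kcal/mol: the two values count as about the same.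

The whole step comes out with a -48.8 kcal/mol reaction energy in electronic energy between the separate, relaxed molecules of the two sides at ωB97M-V/def2-TZVP//B3LYP-D3(BJ)/def2-SVP in the gas phase.

How high, then, is the barrier across the methods? One set of structures, the saddle point and the minima on both sides as optimised at B3LYP-D3(BJ)/def2-SVP, gives a barrier in electronic energy above the separated molecules in the gas phase of 17.8 kcal/mol at B3LYP-D3(BJ)/def2-SVP, 15.9 kcal/mol at B3LYP-D3(BJ)/6-31G(d), 22.8 kcal/mol at PBE0-D3(BJ)/def2-TZVP, 27.4 kcal/mol at ωB97X-D/def2-SVP and 29.1 kcal/mol at ωB97M-V/def2-TZVP. The blind forecast of 19.0 kcal/mol for the barrier in electronic energy above the separated molecules at ωB97M-V/def2-TZVP//B3LYP-D3(BJ)/def2-SVP in the gas phase was 10.1 kcal/mol too low.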